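What has to be known at the outset is where the frontier orbitals lie, and that needs the two molecules named: partner A is `[CH:3]#[N+:5][NH-:4]`, which bears C3, N4 and N5, and partner B is `COC[C:2](=[O:7])c1ccco1`, which bears C2 and O7. The calculation places the HOMO of partner A at -6.5 eV at B3LYP-D3(BJ)/def2-SVP and the LUMO of partner A at -0.7 eV at B3LYP-D3(BJ)/def2-SVP. Its counterpart has the HOMO of partner B at -6.7 eV at B3LYP-D3(BJ)/def2-SVP and the LUMO of partner B at -1.8 eV at B3LYP-D3(BJ)/def2-SVP. Which pairing of a filled with an empty orbital lies closer? The gap from the HOMO of partner A to the LUMO of partner B at B3LYP-D3(BJ)/def2-SVP, 4.8 eV, is smaller than the gap from the HOMO of partner B to the LUMO of partner A at B3LYP-D3(BJ)/def2-SVP, 6.0 eV.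

What do the two molecules have to do to each other? The step as drawn runs `[CH:3]#[N+:5][NH-:4].COC[C:2](c1ccco1)=[O:7]>>COC[C@@:2]1(c2ccco2)[NH:4][N:5]=[CH:3][O:7]1`. As drawn, from left to right, this step is a 1,3-dipolar cycloaddition of a nitrile imine to a carbonyl group.

Two bonds have to form, C3-O7 and N4-C2, and they close a new ring of five atoms: C2, N4, N5, C3 and O7. C3-N5 is drawn triple on the left and double on the right, and O7-C2 drops to a single bond. C2 carries the furan ring and the methoxymethyl group, while C3 and N4 each carry one hydrogen. Do the two new bonds advance evenly? Where between the two ends of the path does the saddle point lie? How high is it?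

The optimised saddle point has lengths of 2.06 Å for C3-O7 and 2.20 Å for N4-C2 at the transition state, and it has a single imaginary frequency of 391i cm-1. To say how far each bond has come, the terms need fixing: the charges are IAO charges and the bond orders are of Wiberg's kind, in the IAO basis, at B3LYP-D3(BJ)/def2-SVP. The new bonds stand at a bond order of 0.27 for C3-O7 at the transition state and a bond order of 0.28 for N4-C2. At the transition state, N4-C2 and C3-O7 are about equally far along. On the position along the path, the two forming bonds have made 27% of their change in bond order on average at the transition state, and this is an early transition state. What of the bonds that were there from the start? The calculation assigns a bond order of 2.17 for C3-N5 at the transition state, a bond order of 1.51 for O7-C2 and a bond order of 1.39 for N5-N4.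

Which way has charge moved by this point? Partner A has given up 0.13 e of charge at the transition state, and partner B has taken up 0.13 e of charge at the transition state.

Now the height, and for that the convention has to be plain: unless something else is named, an energy here is an electronic energy at ωB97M-V/def2-TZVP on geometries from B3LYP-D3(BJ)/def2-SVP in the gas phase and a barrier is counted from the complex of the two partners. For this step the calculation gives a barrier of 11.1 kcal/mol at ωB97M-V/def2-TZVP//B3LYP-D3(BJ)/def2-SVP in the gas phase, in electronic energy, above the complex of the two partners. What does it cost to bend each partner into its saddle-point shape? The electronic distortion energy of partner A at B3LYP-D3(BJ)/def2-SVP in the gas phase, 17.0 kcal/mol, is larger than that of partner B, 5.7 kcal/mol. Where does the step end? The two minima are separated by a reaction energy of -49.1 kcal/mol at ωB97M-V/def2-TZVP//B3LYP-D3(BJ)/def2-SVP in the gas phase, in electronic energy, between the minima at the two ends of the path.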